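`C[Si](C)(C)C[N+:2]([C-:3](C)[CH:7]=[CH2:4])=[CH2:1]`

A: The bond to make is C1-C4 in `C[Si](C)(C)C[N+:2]([C-:3](C)[CH:7]=[CH2:4])=[CH2:1]>>C[Si](C)(C)C[N:2]1[C:3](C)=[CH:7][CH2:4][CH2:1]1`. C1 is the methylene end on N2, and C4 is the methylene end of the vinyl group on C3.

B: And what has to break?

A: Nothing is drawn as breaking. N2-C1 drops to a single bond, C7-C4 drops to a single bond, and C3-C7 rises to a double bond. The formal charges on N2 and C3 are gone in the product. The methyl group stays on C3, and the trimethylsilylmethyl group stays on N2.

B: What do we call the step?

A: As drawn, from left to right, this step is a 1,5-electrocyclisation of a C-vinyl azomethine ylide.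

B: That leaves the energetics open. How high is the saddle point, and does it carry one number or several? Which kind of energy do we quote, and from which zero?

A: Convention: unless something else is named, an energy here is an electronic energy at ωB97M-V/def2-TZVP on geometries from B3LYP-D3(BJ)/def2-SVP in the gas phase and a barrier is counted from the reactant at its lowest located minimum. On that footing the calculation gives a barrier that comes to 11.3 kcal/mol in electronic energy above the reactant at its lowest located minimum at ωB97M-V/def2-TZVP//B3LYP-D3(BJ)/def2-SVP in the gas phase.

B: Add the zero-point energy.

A: The step then has a barrier that comes to 11.1 kcal/mol in electronic energy with zero-point energy above the reactant at its lowest located minimum at ωB97M-V/def2-TZVP//B3LYP-D3(BJ)/def2-SVP in the gas phase.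

B: Enthalpy?

A: Here the step shows a barrier that comes to 10.6 kcal/mol in enthalpy above the reactant at its lowest located minimum at ωB97M-V/def2-TZVP//B3LYP-D3(BJ)/def2-SVP in the gas phase.

B: And what is the free energy of activation, strictly?

A: It is the reversible work, per mole, that carries the starting species up to the transition state at constant temperature and pressure.

B: Its value in the harmonic treatment?

A: The step carries a barrier that comes to 11.7 kcal/mol in free energy (harmonic, 1 atm) above the reactant at its lowest located minimum at ωB97M-V/def2-TZVP//B3LYP-D3(BJ)/def2-SVP in the gas phase.

B: And with the low modes treated after Grimme?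

A: That treatment yields a barrier that comes to 11.5 kcal/mol in free energy (low modes after Grimme, 1 atm) above the reactant at its lowest located minimum at ωB97M-V/def2-TZVP//B3LYP-D3(BJ)/def2-SVP in the gas phase.

B: Now the standard state.

A: The harmonic treatment yields a barrier that comes to 11.7 kcal/mol in free energy (harmonic, 1 M) above the reactant at its lowest located minimum at ωB97M-V/def2-TZVP//B3LYP-D3(BJ)/def2-SVP in the gas phase. Beside it stands a barrier that comes to 11.5 kcal/mol in free energy (low modes after Grimme, 1 M) above the reactant at its lowest located minimum at ωB97M-V/def2-TZVP//B3LYP-D3(BJ)/def2-SVP in the gas phase.

B: And the same swap at the geometry level?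

A: The barrier, counted from the reactant at its lowest located minimum, moves by 0.4 kcal/mol when free energy (harmonic, 1 M) takes the place of electronic energy at B3LYP-D3(BJ)/def2-SVP in the gas phase: the two values count as about the same.

B: From where is all this counted? This is one molecule, with no partners to separate.

A: So far, from the reactant at its lowest located minimum. The minimum at the reactant end of the path is a starting point of its own. Counted from it, the step has a barrier that comes to 7.1 kcal/mol in electronic energy above the minimum at the reactant end of the path at ωB97M-V/def2-TZVP//B3LYP-D3(BJ)/def2-SVP in the gas phase.

B: Where does the step lead?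

A: The product is drawn with a five-membered ring. The step shows a -39.3 kcal/mol reaction energy in electronic energy between the minima at the two ends of the path at B3LYP-D3(BJ)/def2-SVP in the gas phase. The step has a -46.0 kcal/mol reaction energy in electronic energy between the minima at the two ends of the path at ωB97M-V/def2-TZVP//B3LYP-D3(BJ)/def2-SVP in the gas phase.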